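Two bonds have to change in `C[N+:5](C)([C@@H:9](c1ccc(Br)cc1)[CH:1]=[CH2:7])[O-:4]>>C[N:5](C)[O:4][CH2:7]/[CH:1]=[CH:9]\c1ccc(Br)cc1`: C7-O4 forms and C9-N5 breaks. In the drawn product, C1-C9 rises to a double bond and C7-C1 drops to a single bond. O4 stays bonded to N5, and the carbon that receives it is C7, the methylene end. The second reaction, `CC(C)[C@@H:9]([CH:1]=[CH2:7])[N+:5](C)(C)[O-:4]>>CC(C)/[CH:9]=[CH:1]\[CH2:7][O:4][N:5](C)C`, carries an isopropyl group on C9 in place of the 4-bromophenyl group. C9 is itself an atom that loses a bond, and the change sits directly on it, at one end of the bond that must break.

What has to be known, then? How high is each barrier, how far has each bond come at the transition state, and where does the charge sit?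

A claim about barriers needs its terms: what follows is electronic energy at ωB97M-V/def2-TZVP on geometries from B3LYP-D3(BJ)/def2-SVP in the gas phase, with each barrier counted from the reactant at its lowest located minimum, wherever nothing else is named. For the change of group on C9, from the isopropyl member to the 4-bromophenyl member the barrier in electronic energy above the reactant at its lowest located minimum at ωB97M-V/def2-TZVP//B3LYP-D3(BJ)/def2-SVP in the gas phase goes down by 2.6 kcal/mol, from 25.3 kcal/mol to 22.7 kcal/mol.

A pair of barriers leaves the structures open. Each transition state has to be inspected, and for that by bond order is meant the Wiberg bond order in the IAO basis, by charge the IAO charge, at B3LYP-D3(BJ)/def2-SVP. The group sits on C9. The bond to inspect next is C9-N5, set against C7-O4. In each member, which of the two has moved on? At the transition state of the 4-bromophenyl member, C7-O4 is less advanced than C9-N5, and C9-N5 is further along than C7-O4 at the transition state of the isopropyl member. Is the change shared evenly between them? The synchronicity at the transition state of the 4-bromophenyl member, 0.36, is smaller than that at the transition state of the isopropyl member, 0.56. And how far have the two bonds come at that point? The mean share of their change in bond order that the two forming and breaking bonds have made at the transition state of the isopropyl member, 40%, is larger than that at the transition state of the 4-bromophenyl member, 33%. Placed on the path, the transition state is early in both members.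

Where does each step end? The reaction energy in electronic energy between the reactant and the product, each at its lowest located minimum at ωB97M-V/def2-TZVP//B3LYP-D3(BJ)/def2-SVP in the gas phase for the isopropyl member, -14.2 kcal/mol, is lower than that for the 4-bromophenyl member, -12.7 kcal/mol. A sceptic also asks what the method used for the geometries makes of the two barriers. The barrier in electronic energy above the reactant at its lowest located minimum at B3LYP-D3(BJ)/def2-SVP in the gas phase for the 4-bromophenyl member, 11.1 kcal/mol, is lower than that for the isopropyl member, 15.0 kcal/mol.

What charge do the reacting atoms carry at the transition state? The two members are about the same in the charge on C9 and the charge on O4, all at the transition state. C7 is the atom that takes on the new bond to oxygen, and here the charge on C7 at the transition state of the isopropyl member, -0.21 e, is more positive than that at the transition state of the 4-bromophenyl member, -0.24 e. N5 is the atom that gives up C9, and here the charge on N5 at the transition state of the 4-bromophenyl member, 0.22 e, is more positive than that at the transition state of the isopropyl member, 0.18 e. Does the charge on N5 go along with the barrier in this pair?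

In this pair the lower barrier in electronic energy above the reactant at its lowest located minimum at ωB97M-V/def2-TZVP//B3LYP-D3(BJ)/def2-SVP in the gas phase goes with the more positive charge on N5 at the transition state.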